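Question: how far along its path does the saddle point of the step below lie, and where does that place the step among the steps of its class?

Answer: the groups at the reacting atoms can be read off the reaction as drawn, `C/[N:9]=[C:2](\C)[O:1][c:5]1ccccc1-c1ccco1>>C[N:9]([C:2](C)=[O:1])[c:5]1ccccc1-c1ccco1`. In the reactant, C2 carries a methyl group and stands between two heteroatoms: a double bond joins it to N9 and a single bond joins it to O1. N9 carries a second methyl group. O1 links C2 to C5, and C5 is a carbon of a benzene ring. The ring carbon next to C5 bears a furan ring, joined through a furan carbon that is bonded to the furan oxygen. The remaining four carbons of the benzene ring carry hydrogen. The benzene ring has six carbons, and the furan ring has five ring atoms, four carbons and one oxygen.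

As drawn, from left to right, this step is a Chapman rearrangement.

Between the two structures, one bond forms and one breaks. C5-N9 forms, and C5-O1 breaks. The benzene ring thus passes from O1 to N9, attached through C5 on both sides, and the furan ring stays on the carbon next to C5. In the same step, O1-C2 rises to a double bond and C2-N9 drops to a single bond. Both methyl groups stay where they stood, one on C2 and one on N9. In the product, N9 carries three carbon substituents: its methyl group, C2 and C5. C2 is now the carbonyl carbon of an amide, with its methyl group, a double bond to O1 and a single bond to N9. O1 has C2 as its one neighbour. All four bonds that change lie among the atoms C2, O1, C5 and N9. The question that remains is how far these bonds have come at the saddle point.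

A bond's progress is the share made of its change in Wiberg bond order from end to end of the path; the energies, electronic, in the gas phase, at B3LYP-D3(BJ)/def2-SVP, count from the minimum at the reactant end of the path.

38.0 kcal/mol is the barrier, -18.7 kcal/mol the reaction energy.

At the saddle point C5-N9 measures 1.79 Å (bond order 0.54) and C5-O1 measures 1.66 Å (bond order 0.62).

At the saddle point the two forming and breaking bonds have come 45% of their way on the mean; its class, 111 steps computed alike, has a median of 46%, with eight of ten from 45% to 47%: this step lies at the lower edge of that span, within a point of its end.

These steps split at their median reaction energy, -18.7 kcal/mol: the more downhill half has its saddle points at a median of 46%, the other half at 46%: within a point of each other: in this class the two halves do not part; this step is of the more downhill half.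

Three classes, computed alike and ordered by their median reaction energies, each with that median and, behind it, the median of how far the bonds have come at its saddle points: a retro-Diels-Alder loss of dinitrogen from the bicyclic adduct of an azine and an alkene, 208 steps: -35.3 kcal/mol, 39%; this step's class, 111 steps: -18.7 kcal/mol, 46%; a loss of dihydrogen from a five-membered ring (a 1,4-elimination across the ring), 159 steps: +9.0 kcal/mol, 47%.

A next step of this step's class has one point to allow for around the class's median: eight of ten or more of its steps keep within that.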